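At the reactant end of the path stand two partners, and the drawing already shows what has to happen: `O=C(C[Se:1]CC(=O)C(F)(F)F)C(F)(F)F.C[C:4](=[O:2])[O:6][OH:5]>>O=C(C[Se:1](CC(=O)C(F)(F)F)=[O:5])C(F)(F)F.C[C:4]([OH:2])=[O:6]`. As drawn, from left to right, this step is an oxidation of a selenide to the selenoxide by a peracid. The selenium atom Se1 carries two methylene groups, and each methylene group is joined to a carbonyl group that bears a trifluoromethyl group. The two arms on Se1 are identical as drawn. Se1 has no bond to oxygen on this side of the arrow. The other molecule holds a methyl group on C4; C4 is double-bonded to O2 and single-bonded to O6, O6 is joined to O5, and O5 carries H5. Across the arrow O5 is bonded to Se1 and the former H5 is bonded to O2, and the peracid has become the carboxylic acid drawn on the right. Two bonds form, Se1-O5 and H5-O2, and two break, O5-H5 and O5-O6. In the drawing C4-O2 drops to a single bond and O6-C4 rises to a double bond. What the drawing leaves open is how high the path runs and in what order these bonds change.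

For the discussion here, the level is B3LYP-D3(BJ)/def2-SVP in the gas phase, the energies are given in electronic energy and a barrier is counted from the complex of the two partners, unless something else is named. Bond orders are Wiberg bond orders in the IAO basis and charges are IAO charges. The atoms to look at on the path are Se1, O5, O6, H5 and O2. In the calculation, at 5% of the stretch of the path in which the bonds change, the electronic energy at B3LYP-D3(BJ)/def2-SVP in the gas phase is 6.1 kcal/mol above the complex of the two partners, with Se1-O5 at 2.56 Å (bond order 0.08), H5-O2 at 1.71 Å (0.11), O5-H5 at 1.00 Å (0.73), O5-O6 at 1.47 Å (0.90).

Where along this stretch does the transition state lie? The transition state is reached at 53% of the stretch of the path in which the bonds change. There the same bonds are read again, Se1-O5 and O5-O6 beside H5-O2 and O5-H5. At 53% of the stretch of the path in which the bonds change, the electronic energy at B3LYP-D3(BJ)/def2-SVP in the gas phase is 14.0 kcal/mol above the complex of the two partners, with Se1-O5 at 2.15 Å (bond order 0.49), H5-O2 at 1.56 Å (0.18), O5-H5 at 1.03 Å (0.68), O5-O6 at 1.89 Å (0.46). At 53% of that stretch the path is not yet at its end: the energy there lies 50.8 kcal/mol above the minimum at the product end of the path. The calculation gives a reaction energy of -36.8 kcal/mol between the minima at the two ends of the path, in electronic energy at B3LYP-D3(BJ)/def2-SVP in the gas phase.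

How high is the barrier of this step? The calculation puts it at a 14.0 kcal/mol barrier above the complex of the two partners, in electronic energy at B3LYP-D3(BJ)/def2-SVP in the gas phase. Beside it stands a 24.4 kcal/mol barrier above the complex of the two partners, in electronic energy at ωB97M-V/def2-TZVP//B3LYP-D3(BJ)/def2-SVP in the gas phase.

How early or late is this transition state? Early or late is judged here by the bond orders: on average the four forming and breaking bonds have come 32% of their way at the transition state (early under 40%, late over 60%), which makes it early; the place on the way, in per cent of the stretch, is a second measure. Which of the changing bonds has come further there? At the transition state, H5-O2 is less advanced than Se1-O5, and at the transition state, O5-H5 is less advanced than O5-O6.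

Do the bonds change together or one after the other? Along the path H5-O2 lags behind Se1-O5, and along the path O5-H5 lags behind O5-O6. Along the path H5-O2 and O5-H5 change together. The path runs in one stage.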